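A: The first thought came from one drawing: `CCC/[N:2]=[C:5](\C)[O:7][c:8]1ccccc1>>CCC[N:2]([C:5](C)=[O:7])[c:8]1ccccc1`. The forecaster thought that the phenyl group would move from oxygen to nitrogen.

B: What do the structures themselves say?

A: As drawn, from left to right, this step is a Chapman rearrangement.

B: Read the atoms off for me.

A: On the left, C8 of the ring is bonded to O7 and O7 to C5. C5 carries a methyl group and a double bond to N2, which bears the propyl chain. On the right, C8 is bonded to N2. C8-N2 forms and C8-O7 breaks in the same step, and both bonds share the ring carbon C8. O7-C5 rises to a double bond, and C5-N2 drops to a single bond.

B: What route did the forecaster have in mind?

A: The forecaster pictured a cyclic arrangement around C8. N2 would attack C8 from the side with O7 still attached. The lone pair of N2 should add to C8, and the ring should take up negative charge. O7 would then leave and become the amide oxygen.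

B: And what would that cost?

A: The forecaster reasoned that the unsubstituted phenyl ring would offer nothing to hold that charge. The forecaster judged N2 to be a modest nucleophile. It also expected the bent approach in the cycle to give poor overlap between the lone pair and the ring.

B: Would the gain from forming the amide help at the barrier?

A: The forecaster argued that this gain would come mostly after the transition state. The forecaster concluded that all of this would weigh on the barrier.

B: And the shape of the saddle point?

A: The forecaster expected C8 to stand midway between O7 and N2. Both partial bonds should be long and of comparable length. The forecaster reasoned that C8-N2 would be slightly the longer, since C8-O7 would not yet have released. It expected a central transition state.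

B: Now the calculation. How high is the climb?

A: What follows is free energy (low modes after Grimme, 1 M) at ωB97M-V/def2-TZVP on geometries from B3LYP-D3(BJ)/def2-SVP in the gas phase wherever nothing else is named, with each barrier counted from the minimum at the reactant end of the path. The path has a single stage, with a single imaginary frequency of 601i cm-1 at the saddle point. The climb comes out as a barrier in free energy (low modes after Grimme, 1 M) above the minimum at the reactant end of the path at ωB97M-V/def2-TZVP//B3LYP-D3(BJ)/def2-SVP in the gas phase that comes to 39.9 kcal/mol. The blind forecast of 39.0 kcal/mol for the barrier in free energy (low modes after Grimme, 1 M) above the minimum at the reactant end of the path at ωB97M-V/def2-TZVP//B3LYP-D3(BJ)/def2-SVP in the gas phase lies 0.9 kcal/mol under the calculated value and counts as a hit.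

B: And the far end of the path?

A: Overall the step has a -16.1 kcal/mol reaction energy in free energy (low modes after Grimme, 1 M) between the minima at the two ends of the path at ωB97M-V/def2-TZVP//B3LYP-D3(BJ)/def2-SVP in the gas phase.

B: Which motion carries the molecule across the saddle point?

A: Two stretches share the imaginary mode. C8-N2 makes up 44% of the stretching of the two forming and breaking bonds in the imaginary mode, and C8-O7 makes up 56% of the stretching of the two forming and breaking bonds in the imaginary mode.

B: Take the new bond, C8-N2.

A: The optimised structures have a C8-N2 distance of 1.43 Å at the product end of the path and a C8-N2 distance of 1.83 Å at the transition state. The forecast of 1.98 Å for C8-N2 is 0.15 Å longer than the calculated value and counts as a hit.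

B: And C8-O7, the bond that is lost?

A: Along the path the structures show a C8-O7 distance of 1.38 Å at the reactant end of the path and a C8-O7 distance of 1.70 Å at the transition state. The forecast of 1.92 Å for C8-O7 is 0.22 Å longer than the calculated value.

B: Next, the electrons on the atoms around the ring carbon.

A: By bond order is meant the Wiberg bond order in the IAO basis, by charge the IAO charge, at B3LYP-D3(BJ)/def2-SVP. The calculation places -0.34 e on N2 at the reactant end of the path and -0.23 e on N2 at the transition state. Beside these stand -0.33 e on O7 at the reactant end of the path and -0.40 e on O7 at the transition state.

B: What do the bonds around C5 look like at the saddle point?

A: There the optimised structure shows an O7-C5 bond order of 1.27 and a C5-N2 bond order of 1.56.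

B: And the two bonds at C8?

A: The saddle point has a C8-N2 bond order of 0.51 and a C8-O7 bond order of 0.57. C8-N2 has covered 51% of the way to its product bond order, and C8-O7 has covered 41% of the way to its product bond order.

B: And over both bonds?

A: The two forming and breaking bonds have made 46% of their change in bond order on average. The same structure has a synchronicity of 0.90 at the transition state. The blind forecast that the transition state would be central holds: the saddle point is central.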